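In `OC[C:3](/[CH:7]=[CH:9]\[CH:1]=[CH2:8])=[O:4]` the carbonyl carbon C3 carries a hydroxymethyl group on one side and the chain C7, C9, C1, C8 on the other. C8 is an unsubstituted methylene end. The double bond between C9 and C7 is drawn cis, so the carbonyl group and the vinyl group stand on the same side of it.

Which bonds must change to reach `OC[C:3]1=[CH:7][CH:9]=[CH:1][CH2:8][O:4]1`? The carbonyl oxygen O4 is joined to the chain end, and C8-O4 forms. That closes a six-membered ring holding one oxygen and five carbons. Within the chain, C8-C1 drops to a single bond, C1-C9 rises to a double bond, C9-C7 drops to a single bond and C7-C3 rises to a double bond. C3-O4 drops to a single bond. The hydroxymethyl group stays on C3 and takes no part in the list of changing bonds.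

Nothing is added and nothing leaves: the step is a ring closure within one molecule, with a single new bond.

How high is the saddle point of this closure, and how does that number depend on the level chosen for the energy? The saddle point and the minima on both sides were optimised once, and the other levels are single points on those structures. For the convention, the level is B3LYP-D3(BJ)/def2-SVP in the gas phase and the energies are given in electronic energy, unless something else is named; a barrier is counted from the reactant at its lowest located minimum.

What does a change of basis set alone do? In the calculation, going from B3LYP-D3(BJ)/def2-SVP to B3LYP-D3(BJ)/6-31G(d)//B3LYP-D3(BJ)/def2-SVP, in electronic energy in the gas phase, moves the barrier, counted from the reactant at its lowest located minimum, by 0.2 kcal/mol, which counts as about the same.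

What comes of taking that second basis set with another functional? Here going from B3LYP-D3(BJ)/def2-SVP to M06-2X/6-31G(d)//B3LYP-D3(BJ)/def2-SVP, in electronic energy in the gas phase, moves the barrier, counted from the reactant at its lowest located minimum, by 1.0 kcal/mol, which counts as about the same.

And with the first basis set kept and the functional exchanged? For this saddle point, going from B3LYP-D3(BJ)/def2-SVP to PBE0-D3(BJ)/def2-SVP//B3LYP-D3(BJ)/def2-SVP, in electronic energy in the gas phase, lowers the barrier, counted from the reactant at its lowest located minimum, by 1.4 kcal/mol.

With the shifts told, the barriers themselves can be set side by side: the barrier in electronic energy above the reactant at its lowest located minimum in the gas phase, always with the saddle point and the minima on both sides as optimised at B3LYP-D3(BJ)/def2-SVP, comes to 23.1 kcal/mol at B3LYP-D3(BJ)/def2-SVP, 22.9 kcal/mol at B3LYP-D3(BJ)/6-31G(d), 24.1 kcal/mol at M06-2X/6-31G(d) and 21.7 kcal/mol at PBE0-D3(BJ)/def2-SVP.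

Where does the ring stand in energy against the open chain? The geometry's own level yields a reaction energy in electronic energy between the separate, relaxed molecules of the two sides at B3LYP-D3(BJ)/def2-SVP in the gas phase that comes to 3.4 kcal/mol. With the other basis set the closure has a reaction energy in electronic energy between the separate, relaxed molecules of the two sides at B3LYP-D3(BJ)/6-31G(d)//B3LYP-D3(BJ)/def2-SVP in the gas phase that comes to 4.5 kcal/mol. The third level in the series returns a reaction energy in electronic energy between the separate, relaxed molecules of the two sides at M06-2X/6-31G(d)//B3LYP-D3(BJ)/def2-SVP in the gas phase that comes to -1.1 kcal/mol. The fourth level assigns the step a reaction energy in electronic energy between the separate, relaxed molecules of the two sides at PBE0-D3(BJ)/def2-SVP//B3LYP-D3(BJ)/def2-SVP in the gas phase that comes to -0.9 kcal/mol.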